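Question: in `[CH2:6]=[CH2:1].C[CH:7](O)[CH:5](N)O>>[CH3:6][CH3:1].C/[C:7](O)=[C:5](\N)O`, with C1-H7 and C6-H5 to be made and C7-H7 and C5-H5 to be broken, how high is the barrier of this step? The steps of one class all share one pattern of changing bonds between the same elements; in this step two carbon-hydrogen bonds form, two carbon-hydrogen bonds break, a carbon-carbon single bond becomes a double bond and a carbon-carbon double bond becomes a single bond; the members are steps that start from two molecules, taken from a public data set and computed anew. Membership goes by the changing bonds and by which of them share an atom, not by what else the molecules bear; the largest member has 10 non-hydrogen atoms. One reactant, `[CH2:6]=[CH2:1]`, is ethene, whose two methylene ends are C1 and C6. The other, `C[CH:7](O)[CH:5](N)O`, is an open-chain amino diol with three carbons in its chain. In that molecule C7 carries a methyl group, a hydroxyl group and H7, and C5, its direct neighbour, carries an amino group, a hydroxyl group and H5. Both of these saturated carbons bear an oxygen, C5 bears a nitrogen as well, and all species are drawn uncharged. The two hydrogens that change partners stand on adjacent carbons of the chain and are taken up by the adjacent carbons of ethene: H7 by C1, H5 by C6. No bond between heavy atoms joins the two molecules. At the saddle point the reacting atoms form a ring of six atoms: C1, C6, H5, C5, C7 and H7. C5-C7 rises to a double bond and C1-C6 drops to a single bond. The products are ethane, `[CH3:6][CH3:1]`, with a new hydrogen on each of C1 and C6, and `C/[C:7](O)=[C:5](\N)O`, whose new double bond links C7, now bearing methyl and hydroxyl, to C5, now bearing amino and hydroxyl. Both barriers count from the separated molecules, at B3LYP-D3(BJ)/def2-SVP, with geometries and harmonic frequencies of that level, as ideal gases at 298.15 K and 1 atm each; in this class two molecules meet at the saddle point. Three terms lead from the electronic barrier to the free energy of activation: zero-point energy, thermal enthalpy, and minus the temperature times the entropy, each as a change. This step has an electronic barrier of 40.6 kcal/mol; in free energy it stands at 48.0 kcal/mol: a correction of +7.4 kcal/mol. Two molecules become one unit at the saddle point, so free motion turns into vibration: the entropy term alone comes to +11.3 kcal/mol. In the 74 steps counted for this class the median correction is +8.1 kcal/mol, four in five from +7.2 kcal/mol to +9.0 kcal/mol; this step's correction lies inside that range. Adding 8.1 kcal/mol to the electronic barrier of each of these steps gave the one in free energy to within 0.9 kcal/mol in at least four cases in five: the margin to keep. Here: 48.7 kcal/mol by the sum, 48.0 kcal/mol by the calculation: 0.7 kcal/mol apart, inside the margin. B3LYP-D3(BJ)/def2-SVP puts this step's electronic barrier too low: on the same geometries ωB97M-V/def2-TZVP gives 52.9 kcal/mol.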